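A: The groups around the reacting atoms can be read off the drawing: `c1(Cl)c2Oc3cc(ccc3C(=O)N(c2[c:6]cc1)C[CH:5]=[CH2:3])N1C[C@@H](CC1)C(=O)O>>O1c2cc(N3CC[C@H](C3)C(=O)O)ccc2C(N2c3c1c(cc[c:6]3[C@@H:5]([CH2:3])C2)Cl)=O`. C6 bears the unpaired electron on an aromatic ring, and the ring carbon next to it bears the amide nitrogen.

B: What else sits on that nitrogen?

A: An allyl group: a methylene, then C5, doubly bonded to the terminal C3.

B: Which bonds change?

A: C5-C6 forms, and C3-C5 becomes single. As drawn, the step is a five-membered ring closure by an aryl radical on an allyl group.

B: What would one expect from these structures?

A: The forecaster reasoned that the aryl radical would be very reactive. It expected a strongly exothermic closure with an early transition state and a long forming bond. The forecaster thought that turning the allyl arm toward the radical orbital would raise the barrier. It reasoned that the tricyclic frame would add some cost, and that freezing the arm's rotations would add a small entropic penalty. The frame should also shorten the forming bond slightly.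

B: What does the transition state look like?

A: The optimised structure shows C5-C6 at 2.35 Å at the transition state, beside C3-C5 at 1.34 Å at the transition state. The forecast of 2.30 Å for C5-C6 lay 0.05 Å too short. For comparison, the computation gives C3-C5 measuring 1.32 Å at the path's start and C3-C5 at 1.48 Å at the path's end. The ring closure gives C5-C6 measuring 1.52 Å at the product end of the path.

B: What is the barrier?

A: Numbers mean gas-phase free energy (low modes treated after Grimme, 1 atm and 298 K), measured from the path's first minimum. A neural network potential named OrbMol v2 supplied the energies and coordinates. The climb comes out as a 2.0 kcal/mol barrier. The blind forecast of 7.5 kcal/mol for the barrier lay 5.5 kcal/mol too high. The barrier rests on a single starting conformer.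

B: Where does the step end?

A: The calculation places it at a -34.5 kcal/mol reaction energy, between the minima at either end. The potential aims to copy ωB97M-V/def2-TZVPD.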